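The 2-methoxyphenyl member `COc1ccccc1[C@@H:3]1[CH:8]=[CH:5][CH2:2][S:7]1(=O)=O` and the methoxymethyl member `COC[C@@H:3]1[CH:8]=[CH:5][CH2:2][S:7]1(=O)=O` are five-membered cyclic sulfones with one ring of S7, C3, C8, C5 and C2, and a double bond between C8 and C5. They differ in one group, the group on C3. C3 is one of the two carbons bonded to S7. The varied group sits directly on an atom that loses a bond. In one member that group is an aryl ring with a methoxy group in its ortho position; in the other it is a methylene carrying a methoxy group. C2, the other carbon bonded to S7, carries hydrogens alone in both members. The drawn products fix what the step must do. C3-S7 breaks, C2-S7 breaks, and sulfur dioxide leaves. C3-C8 rises to a double bond, C5-C2 rises to a double bond, and C8-C5 drops to a single bond. What remains is a butadiene with the varied group on its end carbon C3.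

From the structures one would expect C3 to become part of a conjugated pi system as its bond to sulfur stretches. The forecaster reasoned that a group able to spread electron density into an extended pi system at that carbon would lower the transition state. The aryl ring should do this, with its pi orbitals beginning to overlap the stretched bond. The forecaster argued that the methoxymethyl group cannot conjugate, and that its inductive withdrawal would slightly disfavour electron density at C3. The forecaster expected the 2-methoxyphenyl member to have the lower barrier. It thought that substituent effects on this concerted extrusion would be real but limited, and it guessed a definite gap between the two barriers.

Energies are given in electronic energy at ωB97M-V/def2-TZVP//B3LYP-D3(BJ)/def2-SVP in the gas phase, unless something else is named, and a barrier is counted from the reactant at its lowest located minimum. The blind forecast that the 2-methoxyphenyl member would have the lower barrier holds: the barrier in electronic energy above the reactant at its lowest located minimum at ωB97M-V/def2-TZVP//B3LYP-D3(BJ)/def2-SVP in the gas phase for the 2-methoxyphenyl member, 29.4 kcal/mol, is lower than that for the methoxymethyl member, 33.9 kcal/mol. As to the size of the difference, the blind forecast of 2.5 kcal/mol for the gap by which the 2-methoxyphenyl member would lie below the other, both barriers taken in electronic energy above the reactant at its lowest located minimum at ωB97M-V/def2-TZVP//B3LYP-D3(BJ)/def2-SVP in the gas phase, came out 2.0 kcal/mol too small, which counts as a hit. In the calculation, the barrier in electronic energy above the reactant at its lowest located minimum at ωB97M-V/def2-TZVP//B3LYP-D3(BJ)/def2-SVP in the gas phase of the methoxymethyl member lies 4.5 kcal/mol above that of the 2-methoxyphenyl member. For comparison, the barrier in electronic energy above the reactant at its lowest located minimum at B3LYP-D3(BJ)/def2-SVP in the gas phase for the 2-methoxyphenyl member, 16.0 kcal/mol, is lower than that for the methoxymethyl member, 21.1 kcal/mol.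

Next come the transition states of the two members. The bond orders are of Wiberg's kind, in the IAO basis, at B3LYP-D3(BJ)/def2-SVP. The varied group stands on C3. The bond to ask about now is C3-S7, and the share of its change in bond order that C3-S7 has made at the transition state of the methoxymethyl member, 54%, is smaller than that at the transition state of the 2-methoxyphenyl member, 60%. At the other carbon bonded to sulfur, the share of its change in bond order that C2-S7 has made at the transition state of the methoxymethyl member, 55%, is larger than that at the transition state of the 2-methoxyphenyl member, 33%. Within each member, C3-S7 is further along than C2-S7 at the transition state of the 2-methoxyphenyl member, and C2-S7 and C3-S7 are about equally far along at the transition state of the methoxymethyl member. Taking the two breaking bonds as a pair, the mean share of their change in bond order that the two breaking bonds have made at the transition state of the 2-methoxyphenyl member, 46%, is smaller than that at the transition state of the methoxymethyl member, 54%. The evenness of the two changes has its own measure, and the synchronicity at the transition state of the methoxymethyl member, 0.99, is larger than that at the transition state of the 2-methoxyphenyl member, 0.71. As for the place on the path, the transition state is central in both members. At the end of the step, the reaction energy in electronic energy between the separate, relaxed molecules of the two sides at ωB97M-V/def2-TZVP//B3LYP-D3(BJ)/def2-SVP in the gas phase for the 2-methoxyphenyl member, 15.6 kcal/mol, is lower than that for the methoxymethyl member, 17.3 kcal/mol.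

How does the share of change at C2-S7 go with the barrier in this pair?

In this pair the lower barrier in electronic energy above the reactant at its lowest located minimum at ωB97M-V/def2-TZVP//B3LYP-D3(BJ)/def2-SVP in the gas phase goes with the smaller share of its change in bond order that C2-S7 has made at the transition state.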